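`[CH:8]#[N+:4][CH2-:1].C[C:6](C1CC1)=[CH2:2]`

Two new bonds have to be made: C8-C6 forms between a terminal carbon of one reactant and the inner alkene carbon of the other, and C1-C2 forms between the two methylene carbons, while C6-C2 drops to a single bond. The whole reaction is drawn as `[CH:8]#[N+:4][CH2-:1].C[C:6](C1CC1)=[CH2:2]>>C[C@@:6]1(C2CC2)[CH:8]=[N:4][CH2:1][CH2:2]1`. One reactant, `[CH:8]#[N+:4][CH2-:1]`, is a chain of three heavy atoms, C8, N4 and C1, and hydrogen is the sole substituent on it. C8 carries one hydrogen and is joined to N4 by a triple bond. N4 bears the formal positive charge. C1 carries two hydrogens and the formal negative charge, and a single bond joins it to N4. The other reactant, `C[C:6](C1CC1)=[CH2:2]`, has a terminal methylene carbon, C2, with two hydrogens on it. C6, the inner carbon of the double bond, bears a methyl group and a cyclopropyl group and has no hydrogen. The cyclopropyl group is a three-membered ring attached through one of its carbons. Both groups therefore stand directly on a reacting atom.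

The product, `C[C@@:6]1(C2CC2)[CH:8]=[N:4][CH2:1][CH2:2]1`, is a neutral five-membered ring containing one nitrogen atom, a cyclic imine. Going round this ring, the atoms are C6, C8, N4, C1 and C2. C8 keeps its one hydrogen and is the carbon of the imine unit, with a double bond to N4. C1 and C2 are neighbouring ring methylene carbons, with C1 attached to N4 and C2 attached to C6. C6 is now a quaternary ring carbon lying between C8 and C2, and the methyl group and the intact cyclopropyl group both remain on it. With four different groups attached, C6 is a stereocentre, and the product is drawn as one of its two mirror forms. Every hydrogen stays on the atom that carries it in the reactants.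

A card of this reaction's class is counted over 36 reactions that we have computed ourselves, each with a path that joins its two ends; each is, as drawn, a 1,3-dipolar cycloaddition of a nitrile ylide to an alkene; all of them are computed here along the path that bonds the substituted carbon of the alkene to the nitrile carbon of the dipole, and pair a nitrile ylide with a 1,1-disubstituted alkene or a monosubstituted alkene. Energies are electronic energies at ωB97M-V/def2-TZVP//B3LYP-D3(BJ)/def2-SVP in the gas phase; a barrier counts from the separated molecules. Eight of ten barriers of the card lie between 0.2 kcal/mol and 10.2 kcal/mol; the median is 4.7 kcal/mol. The card's test on itself: each member is left out in turn and given the median of the others; the mean absolute error is 3.7 kcal/mol, and 22% of the estimates lie within two kcal/mol. Left out in its turn, this reaction is given 4.6 kcal/mol. Calculated, the barrier is 9.7 kcal/mol. Against the card's middle eight tenths this barrier lies inside the span. The estimate came out 5.1 kcal/mol too low, a miss larger than the card's mean error of 3.7 kcal/mol. At the saddle point, for C8-C6 eight of ten of the card's reactions have 2.39 Å to 2.56 Å, the card estimates 2.48 Å, and the calculation gives 2.42 Å; for C1-C2 eight of ten of the card's reactions have 2.36 Å to 2.51 Å, the card estimates 2.44 Å, and the calculation gives 2.44 Å. As judged by how far its bonds have changed, the saddle point is early.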